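Let's start with what is drawn on the board. We have `O=[C:8]=[CH:9]F` and `O=[C:8]=[CH:9]Cl`, and each meets `COC(=O)[CH:2]=[O:3]`. Both ketenes carry one halogen and one hydrogen on the terminal carbon C9, while the central carbon C8 carries the ketene oxygen. On the other molecule, the aldehyde carbon C2 bears the ester group and is double-bonded to O3. We pair the atoms up: C9-C2 forms and C8-O3 forms. The product as drawn is a four-membered lactone. Our one change is fluoro against chloro, and it sits directly on C9, an atom that gains a bond.

What would we look for from the structures alone? The forecaster pictured O3 attacking C8 with negative charge building at C9. The forecaster reasoned that both halogens would sharpen the electrophilicity of C8. It reasoned that fluorine would tolerate charge on its own carbon poorly, and that its strong donation into the ketene would raise the energy of that fragment. Chlorine was thought to disperse such a charge well and to donate far less. The forecaster concluded that the chloro member would have the lower barrier, and it guessed a definite gap in that direction.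

What follows is electronic energy at ωB97M-V/def2-TZVP on geometries from B3LYP-D3(BJ)/def2-SVP in the gas phase wherever nothing else is named, with each barrier counted from the separated molecules. The blind forecast that the chloro member would have the lower barrier does not hold: the barrier in electronic energy above the separated molecules at ωB97M-V/def2-TZVP//B3LYP-D3(BJ)/def2-SVP in the gas phase for the fluoro member, 10.9 kcal/mol, is lower than that for the chloro member, 16.7 kcal/mol. As for the size of the gap, the blind forecast of 2.5 kcal/mol for the gap by which the chloro member would lie below the other, both barriers taken in electronic energy above the separated molecules at ωB97M-V/def2-TZVP//B3LYP-D3(BJ)/def2-SVP in the gas phase, came out 8.3 kcal/mol too large. In the calculation, the barrier in electronic energy above the separated molecules at ωB97M-V/def2-TZVP//B3LYP-D3(BJ)/def2-SVP in the gas phase of the chloro member lies 5.8 kcal/mol above that of the fluoro member. Another pair of barriers belongs on the board, and there the barrier in electronic energy above the separated molecules at B3LYP-D3(BJ)/def2-SVP in the gas phase for the chloro member, 11.2 kcal/mol, is higher than that for the fluoro member, 6.1 kcal/mol.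

What do the two saddle points look like? The halogen stands on C9, and we read C9-C2 beside C8-O3 at each. The optimised structure has lengths of 2.37 Å for C9-C2 and 1.91 Å for C8-O3 at the transition state of the fluoro member. We now turn to the chloro saddle point, which has lengths of 2.34 Å for C9-C2 and 1.84 Å for C8-O3 at the transition state of the chloro member.

Bond orders are Wiberg bond orders in the IAO basis, at B3LYP-D3(BJ)/def2-SVP. How far have the bonds come in each member? The two members are about the same in the C9-C2 distance, the mean share of their change in bond order that the two forming bonds have made and the synchronicity, all at the transition state. The transition state is early in both members.

Where does the step end? The reaction energy in electronic energy between the separate, relaxed molecules of the two sides at ωB97M-V/def2-TZVP//B3LYP-D3(BJ)/def2-SVP in the gas phase for the chloro member, -40.4 kcal/mol, is higher than that for the fluoro member, -47.5 kcal/mol.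

We come back to C8-O3 and hold the two values side by side. C8-O3 at the transition state of the fluoro member, 1.91 Å, is longer than that bond at the transition state of the chloro member, 1.84 Å.

Does the C8-O3 distance at the transition state go along with the barrier here?

In this pair the lower barrier in electronic energy above the separated molecules at ωB97M-V/def2-TZVP//B3LYP-D3(BJ)/def2-SVP in the gas phase goes with the longer C8-O3 distance at the transition state.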